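How high is the barrier of the step `Br/[CH:1]=[CH:7]/[CH:2]=[CH2:3].CO/[CH:8]=[CH:9]/C#N>>CO[C@H:8]1[C@@H:1](Br)[CH:7]=[CH:2][CH2:3][C@@H:9]1C#N` at each level of theory on the structures optimised at B3LYP-D3(BJ)/def2-SVP, and what does each change of level do to it?

Two bonds have to be made, C3-C9 and C1-C8, and no bond breaks outright. C2-C7 rises to a double bond, while C3-C2, C7-C1 and C9-C8 each drop to a single bond. C1 carries the bromine atom, C8 the methoxy group and C9 the cyano group, and C3 is a methylene end. The product holds a six-membered ring made of C1, C7, C2, C3, C9 and C8.

The step drawn here, read from left to right, is a Diels-Alder reaction.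

At the saddle point the reacting atoms form a ring of six atoms, and the transition state is exo, with the cyano group as reference group. The saddle point and the minima on both sides were optimised at B3LYP-D3(BJ)/def2-SVP, and every other level is a single point on those geometries. Two questions are open. What does each other level do to the barrier, and what is the dispersion term worth here?

The setting, unless another is named: electronic energy, B3LYP-D3(BJ)/def2-SVP, the gas phase, with a barrier measured from the separated molecules.

A change of basis set alone comes first: going from B3LYP-D3(BJ)/def2-SVP to B3LYP-D3(BJ)/6-31G(d)//B3LYP-D3(BJ)/def2-SVP, in electronic energy in the gas phase, moves the barrier, counted from the separated molecules, by 0.1 kcal/mol: the two values count as about the same. With the dispersion term removed as well, the picture is this shift: going from B3LYP-D3(BJ)/def2-SVP to B3LYP/6-31G(d)//B3LYP-D3(BJ)/def2-SVP, in electronic energy in the gas phase, raises the barrier, counted from the separated molecules, by 11.4 kcal/mol. Third comes a change of functional: going from B3LYP-D3(BJ)/def2-SVP to PBE0-D3(BJ)/def2-SVP//B3LYP-D3(BJ)/def2-SVP, in electronic energy in the gas phase, lowers the barrier, counted from the separated molecules, by 1.8 kcal/mol. The dispersion term also has a shift of its own: at B3LYP-D3(BJ)/def2-SVP, in electronic energy, the D3(BJ) dispersion term lowers the barrier, counted from the separated molecules, by 11.5 kcal/mol.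

Now the barriers themselves. The reference for all these shifts is a barrier that comes to 16.8 kcal/mol above the separated molecules, in electronic energy at B3LYP-D3(BJ)/def2-SVP in the gas phase. The change of basis set leaves a barrier that comes to 16.7 kcal/mol above the separated molecules, in electronic energy at B3LYP-D3(BJ)/6-31G(d)//B3LYP-D3(BJ)/def2-SVP in the gas phase. The step then shows a barrier that comes to 28.2 kcal/mol above the separated molecules, in electronic energy at B3LYP/6-31G(d)//B3LYP-D3(BJ)/def2-SVP in the gas phase. Its counterpart on the other basis set is a barrier that comes to 28.3 kcal/mol above the separated molecules, in electronic energy at B3LYP/def2-SVP//B3LYP-D3(BJ)/def2-SVP in the gas phase. The change of functional leaves a barrier that comes to 15.0 kcal/mol above the separated molecules, in electronic energy at PBE0-D3(BJ)/def2-SVP//B3LYP-D3(BJ)/def2-SVP in the gas phase.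

How much energy separates the two sides of the step? The calculation gives a reaction energy that comes to -39.5 kcal/mol between the separate, relaxed molecules of the two sides, in electronic energy at B3LYP-D3(BJ)/def2-SVP in the gas phase. The change of basis set leaves a reaction energy that comes to -39.8 kcal/mol between the separate, relaxed molecules of the two sides, in electronic energy at B3LYP-D3(BJ)/6-31G(d)//B3LYP-D3(BJ)/def2-SVP in the gas phase. Next stands a reaction energy that comes to -30.0 kcal/mol between the separate, relaxed molecules of the two sides, in electronic energy at B3LYP/6-31G(d)//B3LYP-D3(BJ)/def2-SVP in the gas phase, and beside it a reaction energy that comes to -29.7 kcal/mol between the separate, relaxed molecules of the two sides, in electronic energy at B3LYP/def2-SVP//B3LYP-D3(BJ)/def2-SVP in the gas phase. The change of functional brings a reaction energy that comes to -48.3 kcal/mol between the separate, relaxed molecules of the two sides, in electronic energy at PBE0-D3(BJ)/def2-SVP//B3LYP-D3(BJ)/def2-SVP in the gas phase.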